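`C[c:3]1[n:2]o[c:8](N)[c:6]1C`

The bonds to make and break sit among N2, C3, C6 and C8 in this drawing: `C[c:3]1[n:2]o[c:8](N)[c:6]1C>>C[C:3]1=[C:6](C)[C@:8]2(N)O[N:2]12`. A carbon-nitrogen bond forms, an aromatic carbon-carbon bond becomes a double bond, an aromatic carbon-carbon bond becomes a single bond, an aromatic carbon-nitrogen bond becomes a single bond, an aromatic carbon-oxygen bond becomes a single bond and an aromatic nitrogen-oxygen bond becomes a single bond: this pattern the step shares with the other members of its class, steps that start from one molecule, all from two public data sets, all recomputed alike. In the steps of one class the same bonds change and the same ones share an atom; the members have at most 10 non-hydrogen atoms.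

C8-N2 is the one bond that has to be made, and it runs across the ring, between two atoms that the ring oxygen already links. No bond is broken outright as drawn. C8-C6 drops to a single bond, C3-N2 drops to a single bond, and C3-C6 rises to a double bond. The starting molecule is an isoxazole: a five-membered ring of C3, N2, the ring oxygen, C8 and C6, with the oxygen bonded to N2 and to C8. C3 and C6 each carry a methyl group, C8 carries an amino group, and N2 carries no substituent. The product has two rings: a four-membered ring of N2, C3, C6 and C8 shares the new C8-N2 bond with a three-membered ring of C8, the oxygen and N2. C8 now bears four neighbours other than hydrogen, namely the amino group, the oxygen, N2 and C6, and it is drawn as a stereocentre. N2 now bears C3, C8 and the oxygen. Neither molecule carries a formal charge as drawn.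

The geometries come from B3LYP-D3(BJ)/def2-SVP; the barriers, electronic energies in the gas phase, count from the minimum at the reactant end of the path. At B3LYP/def2-SVP this step's barrier is 78.6 kcal/mol, at B3LYP-D3(BJ)/def2-SVP 79.3 kcal/mol: a move by +0.7 kcal/mol. For that change the class's median is +0.4 kcal/mol over 33 steps computed alike; eight of ten lie between 0.0 kcal/mol and +0.7 kcal/mol; this step lies at the upper edge of that span. The class's median move is small, +0.4 kcal/mol, so it is the allowance that counts; for a next step computed alike expect the barrier at B3LYP-D3(BJ)/def2-SVP within 0.4 kcal/mol of its barrier at B3LYP/def2-SVP plus the class's median: it held in eight of ten or more of these steps. With nothing added this step's barriers at B3LYP/def2-SVP and at B3LYP-D3(BJ)/def2-SVP lie 0.7 kcal/mol apart; adding the median gives 79.0 kcal/mol and leaves 0.3 kcal/mol: within the allowance. This step is itself among the 33 steps counted.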